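`FC(F)(F)[C:4]([CH:7]=[CH2:9])=[CH2:3].C[C:1]#[C:2]C#N`

You ask: when the group on C4 of the diene changes, what happens to the barrier, and which other quantity goes along with it?

The one position that varies is C4, and seven groups are tried there: trifluoromethyl, bromo, methoxy, ethyl, 4-fluorophenyl, propyl and fluoro. Let us take one member and read it slowly before we touch an energy. The trifluoromethyl diene is `C=CC(=C)C(F)(F)F`, and the molecule that meets it is `CC#CC#N`, the same in all seven members. With labels on the reacting atoms, the reaction is drawn as `FC(F)(F)[C:4]([CH:7]=[CH2:9])=[CH2:3].C[C:1]#[C:2]C#N>>C[C:1]1=[C:2](C#N)[CH2:9][CH:7]=[C:4](C(F)(F)F)[CH2:3]1`.

Go through the drawing atom by atom. The diene runs C3, C4, C7, C9, with C4-C3 and C9-C7 drawn as double bonds. The second molecule offers the triple bond C2-C1, with a methyl group on C1 and the cyano group on C2. C9-C2 forms and C3-C1 forms: two bonds form, one at each end of the diene. C7-C4 rises to a double bond, while C9-C7 and C4-C3 each drop to a single bond. C2-C1 is drawn as a double bond on the product side. All seven members carry the same labels, and in each of them the reacting atoms form a ring of six atoms at the transition state.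

What differs is the group on C4. That atom belongs to the new ring, one bond away from C3 and two bonds away from C9. Now sort the groups by the atom bonded to C4. In ethyl and propyl it is a carbon of a plain chain. In trifluoromethyl it is a carbon bearing three fluorines. In 4-fluorophenyl it is a carbon of a benzene ring. In methoxy it is an oxygen, and in bromo and fluoro the halogen itself sits on C4.

Two questions stand open. How high is the barrier in each member? And which other quantity changes from member to member along with it?

Energies are given in electronic energy at ωB97M-V/def2-TZVP//B3LYP-D3(BJ)/def2-SVP in the gas phase and a barrier is counted from the separated molecules, unless something else is named. Start with the member we have drawn: the calculation arrives at a barrier for the trifluoromethyl member of 21.7 kcal/mol in electronic energy above the separated molecules at ωB97M-V/def2-TZVP//B3LYP-D3(BJ)/def2-SVP in the gas phase. Two of the others can be set side by side: the barrier in electronic energy above the separated molecules at ωB97M-V/def2-TZVP//B3LYP-D3(BJ)/def2-SVP in the gas phase for the 4-fluorophenyl member, 21.3 kcal/mol, and that for the propyl member, 21.9 kcal/mol, are about the same. Next comes a barrier for the ethyl member of 22.4 kcal/mol in electronic energy above the separated molecules at ωB97M-V/def2-TZVP//B3LYP-D3(BJ)/def2-SVP in the gas phase. Then stands a barrier for the bromo member of 22.7 kcal/mol in electronic energy above the separated molecules at ωB97M-V/def2-TZVP//B3LYP-D3(BJ)/def2-SVP in the gas phase. For the remaining pair, the highest barriers in electronic energy above the separated molecules at ωB97M-V/def2-TZVP//B3LYP-D3(BJ)/def2-SVP in the gas phase in the series are about the same: 24.2 kcal/mol for the methoxy member and 23.8 kcal/mol for the fluoro member. The series as a whole covers a range of 2.9 kcal/mol between the lowest and the highest value of the barrier in electronic energy above the separated molecules at ωB97M-V/def2-TZVP//B3LYP-D3(BJ)/def2-SVP in the gas phase in the series.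

Let us turn to the bonds themselves. Bond orders are Wiberg bond orders in the IAO basis, at B3LYP-D3(BJ)/def2-SVP. Where on the path do these saddle points lie? The transition state is early in all seven members. Look closely at the member with oxygen on C4. At the transition state of the methoxy member, C9-C2 is less advanced than C3-C1. In figures, C9-C2 has made 20% of its change in bond order at the transition state of the methoxy member, and C3-C1 has made 38% of its change in bond order. Now the member with the benzene ring: at the transition state of the 4-fluorophenyl member, C3-C1 is further along than C9-C2.

How long is the forming bond at C3 in each structure? The optimised structures of three members have C3-C1 measuring 2.12 Å at the transition state of the methoxy member, C3-C1 measuring 2.14 Å at the transition state of the 4-fluorophenyl member and C3-C1 measuring 2.16 Å at the transition state of the trifluoromethyl member. The two halogen members have C3-C1 measuring 2.17 Å at the transition state of the fluoro member and C3-C1 measuring 2.17 Å at the transition state of the bromo member. The two chains have C3-C1 measuring 2.18 Å at the transition state of the ethyl member and C3-C1 measuring 2.18 Å at the transition state of the propyl member.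

Now look at the far side of the path, where the trifluoromethyl product is `CC1=C(C#N)CC=C(C(F)(F)F)C1`, a ring of six atoms. Its formation comes with a reaction energy of -67.1 kcal/mol in electronic energy between the separate, relaxed molecules of the two sides at ωB97M-V/def2-TZVP//B3LYP-D3(BJ)/def2-SVP in the gas phase for the trifluoromethyl member. The two chains give a reaction energy of -65.8 kcal/mol in electronic energy between the separate, relaxed molecules of the two sides at ωB97M-V/def2-TZVP//B3LYP-D3(BJ)/def2-SVP in the gas phase for the propyl member and a reaction energy of -65.5 kcal/mol in electronic energy between the separate, relaxed molecules of the two sides at ωB97M-V/def2-TZVP//B3LYP-D3(BJ)/def2-SVP in the gas phase for the ethyl member. The two halogen members give a reaction energy of -65.4 kcal/mol in electronic energy between the separate, relaxed molecules of the two sides at ωB97M-V/def2-TZVP//B3LYP-D3(BJ)/def2-SVP in the gas phase for the bromo member and a reaction energy of -64.1 kcal/mol in electronic energy between the separate, relaxed molecules of the two sides at ωB97M-V/def2-TZVP//B3LYP-D3(BJ)/def2-SVP in the gas phase for the fluoro member. The two still open give a reaction energy of -65.4 kcal/mol in electronic energy between the separate, relaxed molecules of the two sides at ωB97M-V/def2-TZVP//B3LYP-D3(BJ)/def2-SVP in the gas phase for the 4-fluorophenyl member and a reaction energy of -64.9 kcal/mol in electronic energy between the separate, relaxed molecules of the two sides at ωB97M-V/def2-TZVP//B3LYP-D3(BJ)/def2-SVP in the gas phase for the methoxy member. Does the reaction energy go along with the barrier here?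

Among the seven members, in every pair that differs in both, the lower barrier in electronic energy above the separated molecules at ωB97M-V/def2-TZVP//B3LYP-D3(BJ)/def2-SVP in the gas phase goes with the lower reaction energy between the separate, relaxed molecules of the two sides; in six further pairs the barrier differs though the reaction energy does not.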